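Student: When these two molecules close a ring, where on the path does the summit lie, and how do the two new bonds come along?

Let us begin at the reactant end, where the two molecules are still as drawn. One is `CC(=O)[CH:4]=[N+:3]=[N-:9]`. Its atom C4 carries a hydrogen and the acetyl group and is double-bonded to N3, which bears a formal positive charge. N3 in turn is double-bonded to the terminal N9, which bears the formal negative charge. The other molecule is `CC/[CH:5]=[CH:2]/C`, an alkene whose double bond runs from C2, the carbon with the methyl group, to C5, the carbon with the ethyl group. The product is `CC[C@H:5]1[N:9]=[N:3][C@H:4](C(C)=O)[C@@H:2]1C`.

Compare the drawings and the list of changes writes itself. C4-C2 forms. N9-C5 forms. With these two links C4, N3, N9, C5 and C2 are joined round, so a ring closes. C4-N3 drops to a single bond, and C2-C5 drops to a single bond as well. In the transition state the reacting atoms form a ring of five atoms, and the carbonyl of the acetyl group is s-trans to the C4-N3 bond.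

That leaves your questions open, and I would put them like this. How high is the summit? Where on the path does it lie? Does one of the two new bonds run ahead of the other, or do they keep pace?

Two conventions are needed to read what comes. On energies, barriers are counted from the complex of the two partners; unless something else is named they are given in electronic energy, in the gas phase, at B3LYP-D3(BJ)/def2-SVP. On the bonds, by bond order is meant the Wiberg bond order in the IAO basis, by charge the IAO charge.

Now walk along the path and keep your eye on the two gaps, from C4 to C2 and from N9 to C5. Near the start of the stretch, 2% into the stretch of the path in which the bonds change, the electronic energy at B3LYP-D3(BJ)/def2-SVP in the gas phase stands at 12.2 kcal/mol above the complex of the two partners; C4-C2 is 2.69 Å long (bond order 0.05), N9-C5 is 2.54 Å long (0.06).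

The next thing to look for is the summit itself. As for its place, the transition state lies at 42% of the stretch of the path in which the bonds change. The calculation finds a 23.0 kcal/mol barrier in electronic energy above the complex of the two partners at B3LYP-D3(BJ)/def2-SVP in the gas phase. With the energy taken again on the same geometry, the result is a 25.6 kcal/mol barrier in electronic energy above the complex of the two partners at ωB97M-V/def2-TZVP//B3LYP-D3(BJ)/def2-SVP in the gas phase.

Go on past the summit and look at the same two gaps once more, each with its length and its bond order. There, 49% into the stretch of the path in which the bonds change, the electronic energy at B3LYP-D3(BJ)/def2-SVP in the gas phase stands at 22.3 kcal/mol above the complex of the two partners; C4-C2 is 2.18 Å long (bond order 0.45), N9-C5 is 2.09 Å long (0.46).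

Set the two bonds side by side at each of the points you have now seen; that is the way to read your last question off the molecule. Over the whole stretch, the computed bond orders show that along the path N9-C5 and C4-C2 change together.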